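Let us write the step on the board: `C[C:9]([CH3:1])=[C:4](C)/[CH:8]=[N:3]/c1ccc(Br)cc1>>C[C:9](=[CH2:1])/[C:4](C)=[CH:8]\[NH:3]c1ccc(Br)cc1`. One bond has to form, H1-N3, and one has to break, H1-C1. H1 starts on the methyl carbon C1, which is bonded to C9, and it ends on N3, which carries the bromophenyl ring. Along the chain between those two atoms, C1-C9 rises to a double bond, C9-C4 drops to a single bond, C4-C8 rises to a double bond and C8-N3 drops to a single bond. The step drawn here, read from left to right, is a [1,5] sigmatropic shift of hydrogen from a methyl group, cis to the imine carbon and facing the lone pair of nitrogen, to the nitrogen of a 1-azadiene, giving a dienamine.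

Three questions go up beside the drawing. How high is the saddle point above the reactant? Where does the product lie? And how far do those two numbers differ from level to level? The saddle point and the minima on both sides are optimised at B3LYP-D3(BJ)/def2-SVP in the gas phase, and each of the other levels is a single point on those structures.

One convention before we write any energy: unless the sentence names something else, read every energy as electronic energy at B3LYP-D3(BJ)/def2-SVP in the gas phase and every barrier as measured from the reactant at its lowest located minimum. We start at the level of the optimisation, where the calculation has a barrier that comes to 23.8 kcal/mol in electronic energy above the reactant at its lowest located minimum at B3LYP-D3(BJ)/def2-SVP in the gas phase. For the step overall we write down a 0.2 kcal/mol reaction energy in electronic energy between the reactant and the product, each at its lowest located minimum at B3LYP-D3(BJ)/def2-SVP in the gas phase.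

Now we hold the structures still and go through the other levels by name, one at a time, with the same two questions for each. On those geometries we begin with a barrier that comes to 28.2 kcal/mol in electronic energy above the reactant at its lowest located minimum at B3LYP/6-31G(d)//B3LYP-D3(BJ)/def2-SVP in the gas phase. For the step overall we note a 4.8 kcal/mol reaction energy in electronic energy between the reactant and the product, each at its lowest located minimum at B3LYP/6-31G(d)//B3LYP-D3(BJ)/def2-SVP in the gas phase. In electronic energy in the gas phase, the change from B3LYP-D3(BJ)/def2-SVP to B3LYP/6-31G(d)//B3LYP-D3(BJ)/def2-SVP raises the barrier, counted from the reactant at its lowest located minimum, by 4.4 kcal/mol.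

Next on the board comes a barrier that comes to 29.4 kcal/mol in electronic energy above the reactant at its lowest located minimum at M06-2X/6-31G(d)//B3LYP-D3(BJ)/def2-SVP in the gas phase. The two ends of the step are separated by a 3.6 kcal/mol reaction energy in electronic energy between the reactant and the product, each at its lowest located minimum at M06-2X/6-31G(d)//B3LYP-D3(BJ)/def2-SVP in the gas phase. In electronic energy in the gas phase, the change from B3LYP-D3(BJ)/def2-SVP to M06-2X/6-31G(d)//B3LYP-D3(BJ)/def2-SVP raises the barrier, counted from the reactant at its lowest located minimum, by 5.6 kcal/mol.

We keep the functional of that entry and change the basis set. What stands in the column now? The calculation has a barrier that comes to 27.4 kcal/mol in electronic energy above the reactant at its lowest located minimum at M06-2X/def2-TZVP//B3LYP-D3(BJ)/def2-SVP in the gas phase. Beside it we note a -0.5 kcal/mol reaction energy in electronic energy between the reactant and the product, each at its lowest located minimum at M06-2X/def2-TZVP//B3LYP-D3(BJ)/def2-SVP in the gas phase. In electronic energy in the gas phase, the change from B3LYP-D3(BJ)/def2-SVP to M06-2X/def2-TZVP//B3LYP-D3(BJ)/def2-SVP raises the barrier, counted from the reactant at its lowest located minimum, by 3.6 kcal/mol.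

Two names remain on our list. The first of them comes with a barrier that comes to 23.4 kcal/mol in electronic energy above the reactant at its lowest located minimum at PBE0-D3(BJ)/def2-TZVP//B3LYP-D3(BJ)/def2-SVP in the gas phase. The overall step carries a 0.0 kcal/mol reaction energy in electronic energy between the reactant and the product, each at its lowest located minimum at PBE0-D3(BJ)/def2-TZVP//B3LYP-D3(BJ)/def2-SVP in the gas phase. In electronic energy in the gas phase, the change from B3LYP-D3(BJ)/def2-SVP to PBE0-D3(BJ)/def2-TZVP//B3LYP-D3(BJ)/def2-SVP moves the barrier, counted from the reactant at its lowest located minimum, by 0.4 kcal/mol: the two values count as about the same.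

For the saddle point at the last name on the list we write a barrier that comes to 27.0 kcal/mol in electronic energy above the reactant at its lowest located minimum at ωB97X-D/def2-TZVP//B3LYP-D3(BJ)/def2-SVP in the gas phase. For the two ends of the step we write a 0.2 kcal/mol reaction energy in electronic energy between the reactant and the product, each at its lowest located minimum at ωB97X-D/def2-TZVP//B3LYP-D3(BJ)/def2-SVP in the gas phase. In electronic energy in the gas phase, the change from B3LYP-D3(BJ)/def2-SVP to ωB97X-D/def2-TZVP//B3LYP-D3(BJ)/def2-SVP raises the barrier, counted from the reactant at its lowest located minimum, by 3.2 kcal/mol.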